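What happens when `C[C@H:7]1[CH:1]=[C:9](F)[CH2:8][O:2][C:4]1=O` loses carbon dioxide to give `C=C(F)/C=C\C`, how high is the barrier, and what does the transition state look like?

On seeing the structures, the forecaster reasoned that the ring must pay for stretching two sigma bonds well before the new pi bonds develop. The ring runs through C7, C1, C9, C8, O2 and C4. C7 carries the methyl group, C9 carries the fluorine, and C4 carries the carbonyl oxygen. C7-C4 breaks and C8-O2 breaks. C7-C1 rises to a double bond, C9-C8 rises to a double bond, O2-C4 rises to a double bond, and C1-C9 drops to a single bond.

The step drawn here, read from left to right, is a retro-hetero-Diels-Alder loss of carbon dioxide from a 3,6-dihydro-2-pyranone to a diene.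

The methyl group on C7 should ease the lengthening of C7-C4. The fluorine on C9 should make C8-O2 somewhat harder to loosen. Both bonds should therefore stretch to a comparable extent, with C7-C4 expected to be slightly the longer. The entropic gain of the split should trim the cost of the two sigma bonds somewhat, and the forecaster judged the step a hard thermal process. The forecaster concluded that the transition state would be central because both bonds should be substantially lengthened while the diene would not yet be planar and the carbon dioxide fragment would still be bent.

The calculation locates a saddle point with a single imaginary frequency of 597i cm-1. Start with the carbon-carbon bond of the ring that must go: the path runs from a C7-C4 distance of 1.53 Å at the reactant end of the path to a C7-C4 distance of 1.77 Å at the transition state. The forecast of 2.25 Å for C7-C4 came out 0.48 Å too long. For the carbon-oxygen bond the path runs from a C8-O2 distance of 1.42 Å at the reactant end of the path to a C8-O2 distance of 2.15 Å at the transition state. The forecast of 2.05 Å for C8-O2 came out 0.10 Å too short, which counts as a hit.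

The next question is how far each bond has come, and here by bond order is meant the Wiberg bond order in the IAO basis, by charge the IAO charge, at B3LYP-D3(BJ)/def2-SVP. The saddle point shows C7-C4 with a bond order of 0.61 at the transition state and C8-O2 with a bond order of 0.32. The carbon skeleton of the diene shows C7-C1 with a bond order of 1.25, C9-C8 with a bond order of 1.42 and C1-C9 with a bond order of 1.41. The carbon dioxide unit shows O2-C4 with a bond order of 1.50. Measured against the whole change, C7-C4 has made 35% of its change in bond order, and C8-O2 has made 67% of its change in bond order. The two breaking bonds have made 51% of their change in bond order on average. The blind forecast that the transition state would be central holds: this is a central transition state. On the sequence of the two bonds, at the transition state, C8-O2 is further along than C7-C4. Along the path the bonds change in one stage. Turning to the motion across the saddle point, C7-C4 makes up 61% of the stretching of the two breaking bonds in the imaginary mode, and C8-O2 makes up 39% of the stretching of the two breaking bonds in the imaginary mode.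

Now the energies. Here barriers are counted from the reactant at its lowest located minimum; unless something else is named they are given in free energy (harmonic, 1 atm), in the gas phase, at ωB97M-V/def2-TZVP//B3LYP-D3(BJ)/def2-SVP. For the overall change the calculation places a reaction energy of -15.6 kcal/mol in free energy (harmonic, 1 atm) between the separate, relaxed molecules of the two sides at ωB97M-V/def2-TZVP//B3LYP-D3(BJ)/def2-SVP in the gas phase. The climb is then compared across functionals: keeping the structures of the saddle point and of the minima on both sides as B3LYP-D3(BJ)/def2-SVP gave them, the barrier in free energy (harmonic, 1 atm) above the reactant at its lowest located minimum in the gas phase is 44.6 kcal/mol at B3LYP-D3(BJ)/def2-SVP, 51.0 kcal/mol at M06-2X/6-311+G(d,p), 50.1 kcal/mol at PBE0-D3(BJ)/def2-SVP, 47.9 kcal/mol at ωB97X-D/6-311+G(d,p) and 50.9 kcal/mol at ωB97M-V/def2-TZVP. The blind forecast of 37.0 kcal/mol for the barrier in free energy (harmonic, 1 atm) above the reactant at its lowest located minimum at ωB97M-V/def2-TZVP//B3LYP-D3(BJ)/def2-SVP in the gas phase came out 13.9 kcal/mol too low.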